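`CO[C:9]1=[N:5][C@H:3](OC)[CH2:6]1`

C6-C3 is the one bond that has to break, and no two atoms that were apart get joined. C6-C9 rises to a double bond. N5-C3 rises to a double bond. C9-N5 drops to a single bond. That is the whole account of the step, and all of it happens inside the ring of the starting material, `CO[C:9]1=[N:5][C@H:3](OC)[CH2:6]1`.

The molecule is small and easy to read. It is a four-membered ring of three carbons and one nitrogen, and its one double bond joins a ring carbon to that nitrogen. C9 is the carbon at that double bond, and it carries a methoxy group. C3, on the other side of N5, carries a second methoxy group and one hydrogen, and it is drawn as a stereocentre with a defined configuration. C6 is the ring methylene, with its two hydrogens, and it stands between C3 and C9. So each of the two carbons that bear a methoxy group is a direct neighbour of both N5 and C6.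

The product is `[CH2:6]=[C:9](/[N:5]=[CH:3]/OC)OC`, an open chain that runs C6, C9, N5, C3, with two double bonds separated by one single bond. C6 ends up as a methylene end, still with its two hydrogens. C9 keeps its methoxy group and now stands between C6 and N5. C3 keeps its methoxy group and its hydrogen and forms the other end of the chain, and it is no longer a stereocentre. Each group stays on the carbon where it started, and no hydrogen moves. Starting material and product are isomers.

A card of this reaction's class is counted over 41 reactions that we have computed ourselves, each with a path that joins its two ends; each is, as drawn, a four-electron ring opening of a 1-azetine; all of them start from a 2-methoxy-1-azetine with a group at position 4. Energies are electronic energies at ωB97M-V/def2-TZVP//B3LYP-D3(BJ)/def2-SVP in the gas phase; a barrier counts from the minimum at the reactant end of the path. The card's barriers have a median of 34.8 kcal/mol; eight of ten lie between 27.7 kcal/mol and 38.9 kcal/mol. As an estimate for a member left out, the median of the others has a mean absolute error of 2.9 kcal/mol; for 54% of the members it lies within two kcal/mol. This reaction's own estimate, made without it, is 34.8 kcal/mol. The calculation gives a barrier of 26.1 kcal/mol. Among the card's barriers this one lies under the lower end of the span that holds eight of ten. The estimate came out 8.7 kcal/mol too high, a miss larger than the card's mean error of 2.9 kcal/mol. At the saddle point, C6-C3: between 2.12 Å and 2.17 Å in eight of ten of the card's reactions, 2.16 Å by the card's estimate, 2.10 Å in the calculation. By how far its bonds have changed, this is a central transition state.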